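Begin at the reactant end of the path, with the intact beta-lactone `CC[C@@:6]1(C2CC2)[CH2:2][C:1](=O)[O:7]1`. I read the drawing the way I read any substrate: what is bonded to what, and what has to go. The ring has four atoms: C6, C2, C1 and O7. C6 is the substituted carbon: it carries an ethyl group and a cyclopropyl group, and it is a stereocentre as drawn. C2 is a plain methylene. C1 is the carbonyl carbon, with its oxygen outside the ring, and O7 is the ring oxygen that links C1 back to C6.

The step as drawn is `CC[C@@:6]1(C2CC2)[CH2:2][C:1](=O)[O:7]1>>CC[C:6](C1CC1)=[CH2:2].O=[C:1]=[O:7]`. As drawn, from left to right, this step is a loss of carbon dioxide from a beta-lactone ([2+2] cycloreversion to an alkene).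

Reading across the arrow, two ring bonds break: C2-C1 and C6-O7. The other two ring bonds stay: C2-C6 rises to a double bond, and O7-C1 rises to a double bond. On the right stand two molecules. One is the alkene `[CH2:2]=[C:6](CC)C1CC1`, with C2 as its methylene end on C6. The other is carbon dioxide `O=[C:1]=[O:7]`, which takes C1, O7 and the carbonyl oxygen. The ethyl and cyclopropyl groups appear unchanged, and C6 is no stereocentre in the alkene.

I want three things settled before I think of this as a route to the alkene. How high is the climb? Where on the path does the transition state lie? And do the two ring bonds break together, or one after the other?

To follow those two bonds I need a measure of them: the bond orders are of Wiberg's kind, in the IAO basis. For the energies, barriers are counted from the minimum at the reactant end of the path; unless something else is named they are given in electronic energy, in the gas phase, at B3LYP-D3(BJ)/def2-SVP.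

Start with the two ring bonds that must go, the one from the carbonyl carbon to the methylene and the one from the ring oxygen to the substituted carbon. 5% into the stretch of the path in which the bonds change, the electronic energy at B3LYP-D3(BJ)/def2-SVP in the gas phase stands at 9.2 kcal/mol above the minimum at the reactant end of the path; C2-C1 is 1.52 Å long (bond order 0.94), C6-O7 is 1.72 Å long (0.74).

Now to the top of the path. Where does it lie? The transition state lies at 54% of the stretch of the path in which the bonds change, and judged by how far the bond changes have come, the transition state is central. What do the same two bonds look like at that spot? 54% into the stretch of the path in which the bonds change, the electronic energy at B3LYP-D3(BJ)/def2-SVP in the gas phase stands at 29.9 kcal/mol above the minimum at the reactant end of the path; C2-C1 is 1.72 Å long (bond order 0.64), C6-O7 is 2.26 Å long (0.14).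

How high is the climb, then? The calculation puts the step at a barrier in electronic energy above the minimum at the reactant end of the path at B3LYP-D3(BJ)/def2-SVP in the gas phase that comes to 29.9 kcal/mol. A second computed figure, right beside it, is a barrier in electronic energy above the minimum at the reactant end of the path at ωB97M-V/def2-TZVP//B3LYP-D3(BJ)/def2-SVP in the gas phase that comes to 34.7 kcal/mol.

Now the sequence of the two breaks. The path runs in one stage. Along the path C6-O7 changes before C2-C1. Put in figures, C6-O7 is half changed at 35% of the stretch of the path in which the bonds change, and C2-C1 is half changed at 63% of that stretch. At the transition state, C6-O7 is further along than C2-C1.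

Past the top, keep an eye on the same two bonds, and on what still ties the carbon dioxide unit to the alkene unit. 74% into the stretch of the path in which the bonds change, the electronic energy at B3LYP-D3(BJ)/def2-SVP in the gas phase stands at 21.7 kcal/mol above the minimum at the reactant end of the path; C2-C1 is 1.96 Å long (bond order 0.31), C6-O7 is 2.40 Å long (0.03). The point at 74% of that stretch is not the path's end: its energy stands 33.0 kcal/mol above the minimum at the product end of the path. The calculation gives a -11.3 kcal/mol reaction energy in electronic energy between the minima at the two ends of the path at B3LYP-D3(BJ)/def2-SVP in the gas phase.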